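We begin with the reactant, `CCC(=O)N1C[C:8](=[O+:9][O-:6])C1`, and with what sits around its reacting atoms. The ring in this molecule has four members, three carbons and a nitrogen, and the nitrogen carries a propanoyl group, so that it belongs to an amide. C8 is the ring carbon two bonds from that nitrogen on either side, and its two ring neighbours are methylene groups. On C8 stands a chain of two oxygens: O9 is joined to C8 by a double bond and is drawn with a plus sign, and O6 is joined to O9 alone and is drawn with a minus sign.

On the other side of the board we write `CCC(=O)N1C[C:8]2(C1)[O:9][O:6]2`. This molecule keeps the four-membered ring and gains a three-membered ring of one carbon and two oxygens, and the two rings share a single carbon. That shared carbon is C8. Reading the two drawings against each other, C8-O6 is the new bond, and C8-O9 drops to a single bond. The propanoyl group, the nitrogen and the two methylene groups are drawn alike on both sides.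

The step drawn here, read from left to right, is a closure of a carbonyl oxide to a dioxirane.

Three things are open for us: the height of the barrier, the place of the transition state on the path, and the way the energy runs as C8-O6 forms. Let us agree on our terms. Unless the sentence names something else, read every energy as electronic energy at B3LYP-D3(BJ)/def2-SVP in the gas phase and every barrier as measured from the minimum at the reactant end of the path. Charges are IAO charges and bond orders are Wiberg bond orders in the IAO basis.

How high is the barrier to this closure? The calculation finds a 19.1 kcal/mol barrier in electronic energy above the minimum at the reactant end of the path at B3LYP-D3(BJ)/def2-SVP in the gas phase. Beside it stands a 16.3 kcal/mol barrier in electronic energy above the minimum at the reactant end of the path at ωB97M-V/def2-TZVP//B3LYP-D3(BJ)/def2-SVP in the gas phase.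

Where does the transition state lie? The transition state lies at 6% of the stretch of the path in which the bonds change. And how far has the bond change come there? Judged by how far the bond change has come at the transition state, 11% (under 40% early, over 60% late), the transition state is early; the per cent of the stretch says where it lies on the way, which is another measure. The path runs in one stage.

We take the new bond, C8-O6, as our guide along the path. Where does it pass the midpoint of its change? C8-O6 reaches half of its change at 40% of the stretch of the path in which the bonds change.

Let us put our eyes on the pair C8 and O6. 47% into the stretch of the path in which the bonds change, the electronic energy at B3LYP-D3(BJ)/def2-SVP in the gas phase stands at 10.8 kcal/mol above the minimum at the reactant end of the path; C8-O6 is 1.74 Å long (bond order 0.68). Now the same two atoms, C8 and O6, once more. 96% into that stretch the energy stands at -10.8 kcal/mol; C8-O6 is 1.46 Å long (bond order 0.91).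

From the point at 96% of that stretch the energy has 14.0 kcal/mol yet to fall to the minimum at the product end of the path. For the step as a whole, the calculation gives a reaction energy that comes to -24.8 kcal/mol in electronic energy between the minima at the two ends of the path at B3LYP-D3(BJ)/def2-SVP in the gas phase.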